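Read from the drawing, the reacting atoms of `C/[N:6]=[C:5](\N)[CH:3](O)[C:2]#N>>C[N:6]([C:2]#N)/[C:5](N)=[CH:3]/O` carry a methyl group on N6, an amino group on C5, and a hydroxyl group and one hydrogen on C3, while C2 is the carbon of a cyano group. The steps classed with this one are steps that start from one molecule, taken from a public data set and computed anew; they share one pattern of bonds with it: a carbon-nitrogen bond forms, a carbon-carbon bond breaks, a carbon-carbon single bond becomes a double bond and a carbon-nitrogen double bond becomes a single bond. Of a structure only the changing bonds, and which of them have an atom in common, decide on membership; 10 non-hydrogen atoms is the largest member's size. The reactant is an open chain: C5 is double-bonded to N6 and single-bonded to C3, and C3, with four different groups on it, holds the cyano group through C3-C2. In the step C3-C2 breaks and N6-C2 forms, so the cyano group ends on nitrogen, two bonds along the chain from the carbon that held it. C3-C5 rises to a double bond and C5-N6 drops to a single bond. At the saddle point the reacting atoms N6, C5, C3 and C2 form a ring of four atoms. The product `C[N:6]([C:2]#N)/[C:5](N)=[CH:3]/O` is an isomer of the reactant, and neither structure carries a formal charge. New in it are a nitrogen N6 with three single bonds, to the methyl carbon, to C5 and to the cyano carbon, and a carbon-carbon double bond with the hydroxyl group on C3 at one end and the amino group on C5 at the other. In this class one molecule passes through the saddle point; its barriers here are measured from the minimum at the reactant end of the path, at B3LYP-D3(BJ)/def2-SVP, gas phase, on that level's own geometries and harmonic frequencies. No vibration is ever at rest; what all of them keep at absolute zero is the zero-point energy, and its change enters the barrier. This step's barrier goes from 54.0 kcal/mol in electronic energy to 52.6 kcal/mol with zero-point energy: by -1.4 kcal/mol. In the 281 steps counted for this class the median correction is -2.1 kcal/mol, four in five from -3.2 kcal/mol to -1.4 kcal/mol; this step's correction lies at the upper end of that range. On a further step of the class take 2.1 kcal/mol off the electronic barrier and keep a margin of 1.1 kcal/mol: that held in at least four of five counted steps. Applied here the rule yields 51.9 kcal/mol, the calculation 52.6 kcal/mol; that leaves 0.7 kcal/mol, which is inside the margin.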